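A forecaster working from the drawn structures could see the atoms, the bonds that change, the level of theory and the medium, and could see no energy, length or charge from the calculation. The step in question is `[N-:2]=[N+:7]=[O:4].C[C:3](C1OCCO1)=[CH2:5]>>C[C@@:3]1(C2OCCO2)[O:4][N:7]=[N:2][CH2:5]1`. The step drawn here, read from left to right, is a 1,3-dipolar cycloaddition of nitrous oxide to an alkene. Partner A is `[N-:2]=[N+:7]=[O:4]`, which bears N2, O4 and N7, and partner B is `[CH2:5]=[C:3](C)C1OCCO1`, which bears C3 and C5.

In partner A the atoms run N2, N7, O4, with N7 in the centre; the drawing puts the formal positive charge on N7 and the formal negative charge on N2. Partner B has its double bond between C3 and C5. C3 carries a methyl group and a five-membered ring with two oxygen atoms, and C5 is a methylene end. Two new bonds form, O4-C3 and N2-C5, and they close a five-membered ring of C3, O4, N7, N2 and C5. The C3-C5 double bond drops to a single bond, and O4-N7 drops to a single bond as well.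

The forecaster reasoned that nitrous oxide was an exceptionally reluctant dipole. It thought that a stable pi system and a wide frontier gap would resist bending toward the alkene. The forecaster concluded that this bending would be costly, and it expected a barrier in keeping with that cost. The forecaster judged that the ring on C3 would have a small electronic effect on the barrier since its oxygen atoms would not conjugate with the reacting double bond. The forecaster reasoned that N2 would be the nucleophilic end of the dipole and would seek the methylene carbon C5, though this polarity is probably mistaken, as in nitrous oxide the oxygen is usually the nucleophilic end and the terminal nitrogen the electrophilic one. On the same probably mistaken premise, it expected O4 to be the electrophilic end and to bond to the more carbocation-like C3. The forecaster thought that the groups on C3 would stabilise positive character there. It expected a markedly asynchronous transition state with N2-C5 well advanced and O4-C3 lagging. It also expected the groups on C3 to lengthen O4-C3. The forecaster guessed a distance for each forming bond from this reasoning. The forecaster judged that the transition state would be central, sitting midway along the path. It reasoned this from the costly bending and a moderate reaction energy.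

The orbital levels in the calculation begin with the HOMO of partner A at -9.4 eV at B3LYP-D3(BJ)/def2-SVP and the LUMO of partner A at -0.5 eV at B3LYP-D3(BJ)/def2-SVP. Beside them stand the HOMO of partner B at -7.0 eV at B3LYP-D3(BJ)/def2-SVP and the LUMO of partner B at 0.2 eV at B3LYP-D3(BJ)/def2-SVP. Of the two orbital pairings, the gap from the HOMO of partner A to the LUMO of partner B at B3LYP-D3(BJ)/def2-SVP, 9.6 eV, is larger than the gap from the HOMO of partner B to the LUMO of partner A at B3LYP-D3(BJ)/def2-SVP, 6.5 eV.

Unless something else is named, barriers are counted from the complex of the two partners and given in electronic energy, in the gas phase, at ωB97M-V/def2-TZVP//B3LYP-D3(BJ)/def2-SVP. The next question is what it costs to bring the two molecules into their saddle-point shapes. The electronic distortion energy of partner A at B3LYP-D3(BJ)/def2-SVP in the gas phase, 34.0 kcal/mol, is larger than that of partner B, 9.2 kcal/mol. Opposite this cost stands an electronic interaction energy of -21.5 kcal/mol between the two distorted partners at the transition state at B3LYP-D3(BJ)/def2-SVP in the gas phase. A first measure of the climb is a barrier that comes to 21.8 kcal/mol in electronic energy above the separated molecules at B3LYP-D3(BJ)/def2-SVP in the gas phase. The measure used from here on is a barrier that comes to 31.4 kcal/mol in electronic energy above the complex of the two partners at ωB97M-V/def2-TZVP//B3LYP-D3(BJ)/def2-SVP in the gas phase. The blind forecast of 29.0 kcal/mol for the barrier in electronic energy above the complex of the two partners at ωB97M-V/def2-TZVP//B3LYP-D3(BJ)/def2-SVP in the gas phase proved 2.4 kcal/mol too low. Next comes a -11.3 kcal/mol reaction energy in electronic energy between the minima at the two ends of the path at ωB97M-V/def2-TZVP//B3LYP-D3(BJ)/def2-SVP in the gas phase. The path runs in one stage, and the saddle point carries a single imaginary frequency of 450i cm-1.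

Two distances describe that saddle point. The optimised structure has an O4-C3 distance of 2.12 Å at the transition state. The forecast of 2.40 Å for O4-C3 proved 0.28 Å too long. The other new bond shows an N2-C5 distance of 2.00 Å. The forecast of 2.05 Å for N2-C5 proved 0.05 Å too long, which counts as a hit. The closed ring has an O4-C3 distance of 1.45 Å at the product end of the path and an N2-C5 distance of 1.47 Å.

Bond orders are Wiberg bond orders in the IAO basis and charges are IAO charges, at B3LYP-D3(BJ)/def2-SVP. The new bonds carry a bond order of 0.30 for O4-C3 at the transition state and a bond order of 0.45 for N2-C5. The bonds already present in the partners show a bond order of 1.39 for O4-N7, a bond order of 1.46 for C3-C5 and a bond order of 2.09 for N2-N7. Between the two molecules, partner A has taken up 0.17 e of charge at the transition state, and partner B has given up 0.17 e of charge at the transition state.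

Where on the path does the saddle point lie? Measured by bond order, O4-C3 stands at 32% of its change in bond order at the transition state, and N2-C5 stands at 45% of its change in bond order. On average the two forming bonds stand at 39% of their change in bond order, with a synchronicity of 0.83 at the transition state. The blind forecast that the transition state would be central does not hold: the saddle point is early.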